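`C[C:1](=O)[N:6](O)[CH:3]=[O:7]`

Let us start with the bonds. C1-O7 forms and N6-C1 breaks. You can read both off the drawn structures: the reactant is `C[C:1](=O)[N:6](O)[CH:3]=[O:7]` and the product is `C[C:1](=O)[O:7]/[CH:3]=[N:6]\O`.

What does that mean in words? In the reactant, N6 carries three things: the acetyl carbon C1, a hydroxyl group, and the formyl carbon C3, which is double-bonded to O7. In the product the acetyl group sits on O7. The acetyl carbon has left the nitrogen and arrived on the formyl oxygen, two atoms along. The two bonds in between have to adjust: N6-C3 rises to a double bond, and C3-O7 drops to a single bond. The hydroxyl group stays on N6 throughout, and the methyl group and the carbonyl oxygen on C1 travel with it.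

Which atoms take part at the saddle point? C1, N6, C3 and O7, and there the reacting atoms form a ring of four atoms. The saddle point and the minima on both sides of it were optimised at B3LYP-D3(BJ)/def2-SVP; each further level is a single point on those structures.

Now the questions you want to put. How high is the barrier for an acetyl shift through such a ring? What does the number become when these same structures are handed to another level? And does the product lie above or below the reactant?

Before any energy, the convention: what follows is electronic energy at B3LYP-D3(BJ)/def2-SVP in the gas phase wherever nothing else is named, with each barrier counted from the minimum at the reactant end of the path.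

For the climb to the saddle point, the barrier in electronic energy above the minimum at the reactant end of the path in the gas phase, always with the saddle point and the minima on both sides as optimised at B3LYP-D3(BJ)/def2-SVP, comes to 65.3 kcal/mol at B3LYP-D3(BJ)/def2-SVP, 65.8 kcal/mol at B3LYP/def2-SVP, 67.0 kcal/mol at M06-2X/def2-TZVP and 65.2 kcal/mol at ωB97M-V/def2-TZVP.

Now the reaction energies, in the same order of levels. At the geometry's own level the step has a reaction energy of 11.9 kcal/mol in electronic energy between the minima at the two ends of the path at B3LYP-D3(BJ)/def2-SVP in the gas phase. The next level in line yields a reaction energy of 11.3 kcal/mol in electronic energy between the minima at the two ends of the path at B3LYP/def2-SVP//B3LYP-D3(BJ)/def2-SVP in the gas phase. Then comes a reaction energy of 12.7 kcal/mol in electronic energy between the minima at the two ends of the path at M06-2X/def2-TZVP//B3LYP-D3(BJ)/def2-SVP in the gas phase. The fourth level returns a reaction energy of 13.1 kcal/mol in electronic energy between the minima at the two ends of the path at ωB97M-V/def2-TZVP//B3LYP-D3(BJ)/def2-SVP in the gas phase.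

How far does each barrier stand from that of the geometry's own level? Take the levels one at a time. To begin, going from B3LYP-D3(BJ)/def2-SVP to B3LYP/def2-SVP//B3LYP-D3(BJ)/def2-SVP, in electronic energy in the gas phase, moves the barrier, counted from the minimum at the reactant end of the path, by 0.6 kcal/mol, which counts as about the same. Next, going from B3LYP-D3(BJ)/def2-SVP to M06-2X/def2-TZVP//B3LYP-D3(BJ)/def2-SVP, in electronic energy in the gas phase, raises the barrier, counted from the minimum at the reactant end of the path, by 1.8 kcal/mol. Finally, going from B3LYP-D3(BJ)/def2-SVP to ωB97M-V/def2-TZVP//B3LYP-D3(BJ)/def2-SVP, in electronic energy in the gas phase, moves the barrier, counted from the minimum at the reactant end of the path, by 0.0 kcal/mol, which counts as about the same.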